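`CCO[C:8](=O)[CH-:5][N+:7](C)(C)[CH2:2][CH:3]=[CH2:1]`

Let us put the bonds on the board. C1-C5 forms, C2-N7 breaks. Those are the two events as drawn, and between them sits the allyl unit, C1, C3 and C2. In the starting ylide `CCO[C:8](=O)[CH-:5][N+:7](C)(C)[CH2:2][CH:3]=[CH2:1]` the nitrogen N7 carries a formal positive charge, two methyl groups and the methylene C2. Its other neighbour, C5, carries the formal negative charge and is joined to the ester carbon C8. In the product `CCO[C:8](=O)[C@H:5]([CH2:1][CH:3]=[CH2:2])[N:7](C)C` the allyl group is attached through C1 to C5, and N7 is a neutral dimethylamino group on that same carbon. The double bond has moved as well. C1-C3 drops to a single bond. C3-C2 rises to a double bond.

So we have things to ask. Where on the path does the transition state lie? How high is it? And do the bond that is made and the bond that is lost change as a pair, or one after the other?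

We need two conventions on the board. For anything that says how far a bond has come, by bond order is meant the Wiberg bond order in the IAO basis, by charge the IAO charge. For the energies, the level is B3LYP-D3(BJ)/def2-SVP in the gas phase and the energies are given in electronic energy, unless something else is named; a barrier is counted from the minimum at the reactant end of the path.

Now we walk along from the ylide end, and we keep our eyes on two distances: the gap from the allyl terminus C1 to the carbanion carbon C5, and the link from the methylene C2 to the ammonium nitrogen N7. In the calculation, 2% into the stretch of the path in which the bonds change, the electronic energy at B3LYP-D3(BJ)/def2-SVP in the gas phase stands at 2.2 kcal/mol above the minimum at the reactant end of the path; C1-C5 is 3.08 Å long (bond order 0.03), C2-N7 is 1.62 Å long (0.81).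

Next we ask where the top of the profile is. Counted along the same stretch, the transition state comes at 17% of the stretch of the path in which the bonds change. For its character we let the bond changes speak: judged by how far the bond changes have come, the transition state is early.

How high is that top? The path itself has a barrier of 3.7 kcal/mol in electronic energy above the minimum at the reactant end of the path at B3LYP-D3(BJ)/def2-SVP in the gas phase. Single points on the same geometries yield a barrier of 10.2 kcal/mol in electronic energy above the minimum at the reactant end of the path at ωB97M-V/def2-TZVP//B3LYP-D3(BJ)/def2-SVP in the gas phase.

Then the question of sequence. We have one bond at nitrogen and one bond at the carbanion carbon, and the allyl unit connects them. Which of the two does its changing nearer the reactant end? As computed, along the path C1-C5 lags behind C2-N7.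

We can pin this down for each bond separately. For the bond at nitrogen, C2-N7 reaches half of its change at 24% of the stretch of the path in which the bonds change. For the new carbon-carbon bond, C1-C5 reaches half of its change at 66% of that stretch.

What remains is the product end. There we look again at the same two distances, and at where the energy now stands relative to the ylide. In the optimised path, 99% into the stretch of the path in which the bonds change, the electronic energy at B3LYP-D3(BJ)/def2-SVP in the gas phase stands at 28.4 kcal/mol below the minimum at the reactant end of the path; C1-C5 is 1.61 Å long (bond order 0.89), C2-N7 is 2.83 Å long (0.02).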